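`N#CC[N:4]=[N+:7]=[N-:3].CC(C)O[CH:6]=[CH2:5]`

As drawn, a cyanomethyl group sits on N4, the azide nitrogen bonded to carbon, and an isopropoxy group sits on C6, the alkene carbon bonded to oxygen: `N#CC[N:4]=[N+:7]=[N-:3].CC(C)O[CH:6]=[CH2:5]>>CC(C)O[C@H:6]1[N:4](CC#N)[N:7]=[N:3][CH2:5]1`. As drawn, from left to right, this step is a 1,3-dipolar cycloaddition of an azide to an alkene. The left side holds two molecules. Cyanomethyl azide has the nitrogen chain N4, N7, N3, with a formal positive charge on N7 and a formal negative charge on N3; its methylene carbon links N4 to the cyano group. Isopropyl vinyl ether has a double bond C6-C5, in which C6 also carries one hydrogen and the ether oxygen, and C5 is a methylene end. The right side holds one molecule, a neutral five-membered ring built from N4, N7, N3, C5 and C6. Two bonds are new there: N4-C6 and N3-C5. N4-N7 drops to a single bond, and C6-C5 drops to a single bond. The formal charges of N7 and N3 are gone. In the product N4 carries the cyanomethyl group beside its two ring bonds, and C6 is a stereocentre bearing the isopropoxy group and one hydrogen. By reaction energy is meant the difference between the separate, relaxed molecules of the two sides; only the level of the energy changes: the geometries are those of B3LYP-D3(BJ)/def2-SVP; the energies are electronic, in the gas phase. From B3LYP-D3(BJ)/def2-SVP to ωB97M-V/def2-TZVP this step's reaction energy goes from -31.8 kcal/mol to -35.4 kcal/mol, a shift of -3.6 kcal/mol. Within the class, over 636 counted steps, the shift has a median of -2.8 kcal/mol, eight of ten from -3.9 kcal/mol to -1.6 kcal/mol; among those counted, this step lies inside that span. For a further step of this class, its reaction energy at B3LYP-D3(BJ)/def2-SVP less 2.8 kcal/mol stands for the one at ωB97M-V/def2-TZVP; the margin is 1.2 kcal/mol, that span's farthest reach from its median; the margin tells how well the one level can stand in for the other in this class, not how accurate either is. For this step the rule yields -31.8 kcal/mol less 2.8 kcal/mol, that is -34.6 kcal/mol; the value computed at ωB97M-V/def2-TZVP is -35.4 kcal/mol; the difference, 0.8 kcal/mol, is inside the margin.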